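Begin with the drawing and take nothing beyond it. The reaction of the trifluoromethyl member is `C1CC1[N+:8](=[CH2:3])[O-:7].C[C:9](C)=[CH:2]C(F)(F)F>>C[C:9]1(C)[O:7][N:8](C2CC2)[CH2:3][C@@H:2]1C(F)(F)F`. The dipole `C1CC1[N+:8](=[CH2:3])[O-:7]` has a cyclopropyl group on N8, a methylene end at C3 and an oxygen at O7. The alkene `C[C:9](C)=[CH:2]C(F)(F)F` has two methyl groups on C9, and a hydrogen and the trifluoromethyl group on C2. In the other member the alkene is `C[C:9](C)=[CH:2]OC(F)(F)F`, with a trifluoromethoxy group on C2 and the dipole unchanged. Two bonds form in each member, C3-C2 and O7-C9, and the product has a ring of five atoms. The varied group therefore sits directly on a reacting atom, C2, and C9 is its neighbour in the alkene.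

What has to be known? How high is each barrier, what differs at each transition state, and does the bond at C9 respond as well as the bond at C2? For the energies that come, unless something else is named, barriers are counted from the separated molecules and given in electronic energy, in the gas phase, at ωB97M-V/def2-TZVP//B3LYP-D3(BJ)/def2-SVP. The members are compared by their exo transition states, and the endo ones are left out. In the calculation, from the trifluoromethyl member to the trifluoromethoxy member the barrier in electronic energy above the separated molecules at ωB97M-V/def2-TZVP//B3LYP-D3(BJ)/def2-SVP in the gas phase goes up by 3.3 kcal/mol, from 12.7 kcal/mol to 16.0 kcal/mol.

Now the transition states, one bond at a time. The bond to ask about now is C3-C2, at the carbon that carries the group. How long is it in each member? C3-C2 at the transition state of the trifluoromethoxy member, 2.16 Å, is shorter than that bond at the transition state of the trifluoromethyl member, 2.23 Å. And O7-C9, at the carbon with the two methyl groups? O7-C9 at the transition state of the trifluoromethoxy member, 2.13 Å, is longer than that bond at the transition state of the trifluoromethyl member, 2.09 Å.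

Distances are one measure; how far a bond has come is another. For that measure, bond orders are Wiberg bond orders in the IAO basis, at B3LYP-D3(BJ)/def2-SVP. Take the trifluoromethyl member on its own: which new bond has come further? At the transition state of the trifluoromethyl member, C3-C2 and O7-C9 are about equally far along. And with the trifluoromethoxy member beside it? Set side by side, the two members are about the same in the share of its change in bond order that C3-C2 has made and the share of its change in bond order that O7-C9 has made, all at the transition state. Where on the path do these saddle points lie? The transition state is early in both members.

Does the end of the step differ as well? The reaction energy in electronic energy between the separate, relaxed molecules of the two sides at ωB97M-V/def2-TZVP//B3LYP-D3(BJ)/def2-SVP in the gas phase for the trifluoromethyl member, -36.8 kcal/mol, and that for the trifluoromethoxy member, -36.5 kcal/mol, are about the same. A sceptic also asks what becomes of the two barriers with the method used for the geometries. Computed there, the barrier in electronic energy above the separated molecules at B3LYP-D3(BJ)/def2-SVP in the gas phase for the trifluoromethyl member, 7.3 kcal/mol, is lower than that for the trifluoromethoxy member, 11.5 kcal/mol.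

And the C3-C2 distance at the transition state: does it go along with the barrier here?

In this pair the lower barrier in electronic energy above the separated molecules at ωB97M-V/def2-TZVP//B3LYP-D3(BJ)/def2-SVP in the gas phase goes with the longer C3-C2 distance at the transition state.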